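Both paths start from the same five-membered ring, which carries a trimethylsilylmethyl group on a carbon next to sulfur: `C[Si](C)(C)C[C@H:2]1[CH:6]=[CH:5][CH2:1][S:7]1(=O)=O` as drawn for the E-alkene path and `C[Si](C)(C)C[C@@H:2]1[CH:6]=[CH:5][CH2:1][S:7]1(=O)=O` as drawn for the Z-alkene path, the two drawings being mirror images at that carbon. The hand drawn is arbitrary, as either enantiomer can take either path. Read off the labels, S7 is joined to C2 and to C1, C2 is joined to C6, C6 is double-bonded to C5, and C5 is joined to C1. C2 alone carries the substituent, and C1 is a plain methylene carbon. The change on the first path is `C[Si](C)(C)C[C@H:2]1[CH:6]=[CH:5][CH2:1][S:7]1(=O)=O>>C[Si](C)(C)C/[CH:2]=[CH:6]/[CH:5]=[CH2:1].O=[S:7]=O`, and on the second it is `C[Si](C)(C)C[C@@H:2]1[CH:6]=[CH:5][CH2:1][S:7]1(=O)=O>>C[Si](C)(C)C/[CH:2]=[CH:6]\[CH:5]=[CH2:1].O=[S:7]=O`.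

In both reactions, C2-S7 breaks and C1-S7 breaks, and S7 leaves with its two oxygens as sulfur dioxide. In the same step, C2-C6 rises to a double bond, C5-C1 rises to a double bond, and C6-C5 drops to a single bond. The bonds that change are thus the same on both paths. What differs is the geometry of the C2-C6 double bond in the diene, E on one path and Z on the other.

Before the two transition states are examined, one convention is needed: the bond orders are of Wiberg's kind, in the IAO basis, at B3LYP-D3(BJ)/def2-SVP. Several questions are then open. How long are C2-S7 and C1-S7 at each transition state? Do they stretch evenly, given that only C2 carries the group? How far have they come, and how high is each barrier?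

On the E-alkene path, the saddle point has lengths of 2.47 Å for C2-S7 and 2.03 Å for C1-S7 at the E-alkene transition state. As for progress, at the E-alkene transition state, C2-S7 is further along than C1-S7, and the two breaking bonds have made 45% of their change in bond order on average at the E-alkene transition state. The same structure has a synchronicity of 0.65 at the E-alkene transition state.

On the Z-alkene path, the saddle point has lengths of 2.41 Å for C2-S7 and 2.28 Å for C1-S7 at the Z-alkene transition state. Here the two breaking bonds have made 56% of their change in bond order on average, and the structure has a synchronicity of 0.91 at the Z-alkene transition state. For the position along the reaction, the transition state is central in both paths.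

Energies come next: the level is ωB97M-V/def2-TZVP//B3LYP-D3(BJ)/def2-SVP in the gas phase and the energies are given in electronic energy, unless something else is named; a barrier is counted from the reactant at its lowest located minimum. Across the two sides of the reaction, the reaction energy in electronic energy between the separate, relaxed molecules of the two sides at ωB97M-V/def2-TZVP//B3LYP-D3(BJ)/def2-SVP in the gas phase on the E-alkene path, 16.3 kcal/mol, and that on the Z-alkene path, 16.8 kcal/mol, are about the same. Turning to the barriers, going from the E-alkene path to the Z-alkene path raises the barrier in electronic energy above the reactant at its lowest located minimum at ωB97M-V/def2-TZVP//B3LYP-D3(BJ)/def2-SVP in the gas phase by 6.0 kcal/mol, from 30.6 kcal/mol to 36.6 kcal/mol. On these numbers, the E-alkene path is favoured over the Z-alkene path, of the paths computed. Beside this gap, the barrier in electronic energy above the reactant at its lowest located minimum at B3LYP-D3(BJ)/def2-SVP in the gas phase on the E-alkene path, 17.3 kcal/mol, is lower than that on the Z-alkene path, 24.4 kcal/mol.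

What sets the two transition states apart? The bond to the substituted carbon gives one contrast: C2-S7 at the E-alkene transition state, 2.47 Å, is longer than that bond at the Z-alkene transition state, 2.41 Å. The bond to the methylene carbon gives another: C1-S7 at the Z-alkene transition state, 2.28 Å, is longer than that bond at the E-alkene transition state, 2.03 Å. Within each structure, C1-S7 at the E-alkene transition state, 2.03 Å, is shorter than C2-S7, 2.47 Å, and C2-S7 at the Z-alkene transition state, 2.41 Å, is longer than C1-S7, 2.28 Å. The balance between the two breaking bonds has its own measure: the synchronicity at the E-alkene transition state, 0.65, is smaller than that at the Z-alkene transition state, 0.91. Their mean progress offers the last comparison: the mean share of their change in bond order that the two breaking bonds have made at the Z-alkene transition state, 56%, is larger than that at the E-alkene transition state, 45%.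

Does the share of change at the transition state go along with the barrier in this pair?

In this pair the lower barrier in electronic energy above the reactant at its lowest located minimum at ωB97M-V/def2-TZVP//B3LYP-D3(BJ)/def2-SVP in the gas phase goes with the smaller mean share of their change in bond order that the two breaking bonds have made at the transition state.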